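Two bonds have to form in `[CH:1]#[N+:9][O-:3].FC(F)(F)[N:8]=[CH2:7]>>FC(F)(F)[N:8]1[CH:1]=[N:9][O:3][CH2:7]1`: C1-N8 and O3-C7. No bond has to break outright as drawn. N8-C7 drops to a single bond, and C1-N9, drawn as a triple bond on the left, stands as a double bond on the right. The ring of the product holds five atoms: C1, N8, C7, O3 and N9.

What is changed between the two reactions? In the hydrogen member C1 bears hydrogen. In the vinyl member it bears a vinyl group, as in `C=C[C:1]#[N+:9][O-:3]`, and the other molecule, with its trifluoromethyl group on N8, stays as it was. The change sits on C1 itself, an atom that gains a bond. Two questions are open. What does the vinyl group do to the barrier? And what does it do to the new bonds at the transition state?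

Start with the barrier. Unless something else is named, an energy here is an electronic energy at ωB97M-V/def2-TZVP on geometries from B3LYP-D3(BJ)/def2-SVP in the gas phase and a barrier is counted from the separated molecules. In the calculation, going from the hydrogen member to the vinyl member lowers the barrier in electronic energy above the separated molecules at ωB97M-V/def2-TZVP//B3LYP-D3(BJ)/def2-SVP in the gas phase by 3.3 kcal/mol, from 11.9 kcal/mol to 8.6 kcal/mol.

Now the transition state of each member, where the reacting atoms form a ring of five atoms. By bond order is meant the Wiberg bond order in the IAO basis, at B3LYP-D3(BJ)/def2-SVP. The vinyl group stands on C1. The bond to ask about now is C1-N8: how far has it come in each member? And how far has O3-C7 come, at the other end of the ring? Side by side, the two members are about the same in the mean share of their change in bond order that the two forming bonds have made, the share of its change in bond order that C1-N8 has made, the share of its change in bond order that O3-C7 has made and the synchronicity, all at the transition state.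

Within each member, how do the two new bonds stand against each other? At the transition state of the hydrogen member, C1-N8 and O3-C7 are about equally far along. Turning to the vinyl member, at the transition state of the vinyl member, O3-C7 and C1-N8 are about equally far along.

Where does each transition state lie on the path? The transition state is early in both members.

Where does the step end? Both products carry the five-membered ring, with the double bond C1-N9 and the trifluoromethyl group on N8. For these two products, the reaction energy in electronic energy between the separate, relaxed molecules of the two sides at ωB97M-V/def2-TZVP//B3LYP-D3(BJ)/def2-SVP in the gas phase for the hydrogen member, -44.0 kcal/mol, and that for the vinyl member, -43.7 kcal/mol, are about the same.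

Last comes the pair of barriers from the method that made the geometries. In that calculation, the barrier in electronic energy above the separated molecules at B3LYP-D3(BJ)/def2-SVP in the gas phase for the vinyl member, 5.2 kcal/mol, is lower than that for the hydrogen member, 8.7 kcal/mol.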